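Look at `[OH:8][C:4]#[C:6][NH2:9]` with me, and read off what sits where. C4 and C6 are joined by a triple bond. C4 carries the hydroxyl oxygen O8, and O8 carries H8. C6, at the other end, carries the amino nitrogen N9. Now look at the product, `[CH:4]([C-:6]=[NH2+:9])=[O:8]`. Where is H8 now? It sits on C4. So O8-H8 breaks and C4-H8 forms, and the hydrogen travels from the oxygen to the carbon next door. In the drawing of the product O8 is doubly bonded to C4, C4 is singly bonded to C6, C6 bears a formal negative charge, and N9, doubly bonded to it, bears a formal positive charge.

Which atoms have to come together at the saddle point? H8, O8 and C4: you get a ring of three reacting atoms there, while the change between C6 and N9 lies outside that ring.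

The geometries, the saddle point's and those of the minima on both sides, were optimised at B3LYP-D3(BJ)/def2-SVP; every other level you will hear about is a single point on those geometries. Before any energy, fix the convention: unless something else is named, an energy here is an electronic energy at B3LYP-D3(BJ)/def2-SVP in the gas phase, and a barrier is counted from the minimum at the reactant end of the path.

How high is the barrier for this hydrogen shift, and what is the energy balance of the step? For the climb the calculation finds a 50.9 kcal/mol barrier in electronic energy above the minimum at the reactant end of the path at B3LYP-D3(BJ)/def2-SVP in the gas phase. The balance is a reaction energy in electronic energy between the minima at the two ends of the path at B3LYP-D3(BJ)/def2-SVP in the gas phase that comes to -6.4 kcal/mol.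

What do you get when the dispersion correction is left out of the name and the basis set kept? The answer is a 51.0 kcal/mol barrier in electronic energy above the minimum at the reactant end of the path at B3LYP/def2-SVP//B3LYP-D3(BJ)/def2-SVP in the gas phase. Set against the geometry's own level, in electronic energy in the gas phase, the change from B3LYP-D3(BJ)/def2-SVP to B3LYP/def2-SVP//B3LYP-D3(BJ)/def2-SVP moves the barrier, counted from the minimum at the reactant end of the path, by 0.1 kcal/mol, which counts as about the same. The step's balance appears here as a reaction energy in electronic energy between the minima at the two ends of the path at B3LYP/def2-SVP//B3LYP-D3(BJ)/def2-SVP in the gas phase that comes to -6.0 kcal/mol.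

Now take the next name on your list of levels. There you meet a 58.4 kcal/mol barrier in electronic energy above the minimum at the reactant end of the path at M06-2X/def2-TZVP//B3LYP-D3(BJ)/def2-SVP in the gas phase. As for the shift, in electronic energy in the gas phase, the change from B3LYP-D3(BJ)/def2-SVP to M06-2X/def2-TZVP//B3LYP-D3(BJ)/def2-SVP raises the barrier, counted from the minimum at the reactant end of the path, by 7.5 kcal/mol. And the balance of the step? You find a reaction energy in electronic energy between the minima at the two ends of the path at M06-2X/def2-TZVP//B3LYP-D3(BJ)/def2-SVP in the gas phase that comes to -0.4 kcal/mol.

One name remains. Its single points yield a 56.0 kcal/mol barrier in electronic energy above the minimum at the reactant end of the path at ωB97M-V/def2-TZVP//B3LYP-D3(BJ)/def2-SVP in the gas phase. With that goes a reaction energy in electronic energy between the minima at the two ends of the path at ωB97M-V/def2-TZVP//B3LYP-D3(BJ)/def2-SVP in the gas phase that comes to -6.3 kcal/mol. Measured against the level of the geometry, in electronic energy in the gas phase, the change from B3LYP-D3(BJ)/def2-SVP to ωB97M-V/def2-TZVP//B3LYP-D3(BJ)/def2-SVP raises the barrier, counted from the minimum at the reactant end of the path, by 5.1 kcal/mol.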